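Question: for the reaction `[H]/N=[C:1](\[O:2]C)[CH3:6].NC[CH:4]=[CH2:3]>>N=[C:1]=[CH2:6].C[O:2][CH:4](CN)[CH3:3]`, which bonds change, how far has each come at the saddle point, and how high is the barrier?

Read the structures as drawn. In `[H]/N=[C:1](\[O:2]C)[CH3:6]`, C1 carries an imine nitrogen, the methoxy oxygen O2 and the methyl carbon C6, and H6 is one of the hydrogens on C6. In `NC[CH:4]=[CH2:3]`, C3 is the terminal alkene carbon, and C4 is the internal one, next to the methylene group that bears the amino group. Two bonds form and two bonds break. C3-H6 forms and C4-O2 forms. C6-H6 breaks and C1-O2 breaks. C6-C1 rises to a double bond, which gives `N=[C:1]=[CH2:6]`, and C4-C3 drops to a single bond, which gives the ether `C[O:2][CH:4](CN)[CH3:3]`. The reacting atoms C1, O2, C4, C3, H6 and C6 form a ring of six atoms at the transition state.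

What would one expect from the structures alone? The forecaster reasoned that the methoxy oxygen must leave a carbon where the neighbouring imine stabilises it. It reasoned that a strong methyl carbon-hydrogen bond has to be given up as well, and that the new bonds and the cumulated product should repay this only in part at the saddle point. The forecaster judged the amino group to be remote and the methyl on oxygen to be a spectator, and on these reasons it based its guess for the barrier. The forecaster thought the hydrogen the easier piece to move, so it expected H6 to sit roughly in the middle between C6 and C3. The oxygen was expected to remain tied to C1, so the new carbon-oxygen contact should stay long. The forecaster concluded that the hydrogen transfer would be further along than the oxygen transfer.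

The energies are electronic energies at B3LYP-D3/TZVP in the gas phase, each side as the set optimised it, each molecule on its own: the energies and the saddle point come from the RGD1 data set, which assigned the saddle point to this reaction with a trained classifier and reports no path followed from it at a DFT level. Ours are the bond orders (Wiberg, IAO basis) and the IAO charges, at B3LYP-D3(BJ)/def2-SVP on the set's geometries.

The optimised saddle point has C3-H6 at 1.16 Å and C4-O2 at 1.97 Å and C6-H6 at 1.95 Å and C1-O2 at 1.49 Å at the transition state. For the breaking bond to hydrogen, the forecast of 1.38 Å for C6-H6 came out 0.57 Å too short. The forecast of 2.05 Å for C4-O2 came out 0.08 Å too long, which counts as a hit. How far has each bond come? On the hydrogen side, C6-H6 stands at 84% of its change in bond order, and C3-H6 stands at 79% of its change in bond order. On the oxygen side, C4-O2 stands at 41% of its change in bond order, and C1-O2 stands at 23% of its change in bond order. Hydrogen against oxygen: the forecast that C6-H6 would be further along than C4-O2 at the transition state holds: at the transition state, C4-O2 is less advanced than C6-H6; by the shares of their change, 84% for C6-H6 and 41% for C4-O2. Over the whole ring, on average the four forming and breaking bonds stand at 57% of their change in bond order, and the transition state is central.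

How high is the saddle point? The calculation finds a 68.8 kcal/mol barrier above the separate reactants. As to that height, the blind forecast of 52.0 kcal/mol for the barrier came out 16.8 kcal/mol too low. Comparing the two sides yields a reaction energy that comes to 14.8 kcal/mol. The way back has a 54.0 kcal/mol reverse barrier above the separate products.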